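`Fc1c(F)c(F)c([C:8](=[O:5])[N-:6][N+:4]#[C:3]c2ccccc2)c(F)c1F`

A phenyl group sits on C3 and a pentafluorophenyl group on C8, and these are the two substituents on the reacting chain. The reactant is `[O:5]=[C:8]([N-:6][N+:4]#[C:3]c1ccccc1)c1c(F)c(F)c(F)c(F)c1F`, a nitrile imine with an acyl group on its end nitrogen. Along the chain the atoms run C3, N4, N6, C8, and O5 is the carbonyl oxygen on C8. C3 is triply bonded to N4, which carries the formal positive charge. N6 carries the formal negative charge and is singly bonded to N4 and to C8. The pentafluorophenyl ring has fluorine on all five carbons that are free of C8, so two fluorine atoms flank the ring carbon bonded to C8. The phenyl ring on C3 has hydrogen at the corresponding positions.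

The reaction is a ring closure within one molecule. The C3-O5 bond forms between the carbonyl oxygen and the nitrile carbon, and this joins the two ends of the chain. No bond breaks as drawn. C8-O5 drops to a single bond, N6-C8 rises to a double bond, and C3-N4 drops from a triple to a double bond. Both formal charges are gone at the product end, and no atom enters or leaves, so reactant and product are isomers.

The product is `Fc1c(F)c(F)c(-[c:8]2[n:6][n:4][c:3](-c3ccccc3)[o:5]2)c(F)c1F`, a neutral oxadiazole, which is a five-membered ring of one oxygen, two nitrogen and two carbon atoms. Around this ring the atoms run O5, C3, N4, N6, C8 and back to O5. O5 stands between C3 and C8, and N4 and N6 are the neighbouring nitrogen atoms. The phenyl group stays on C3 and the pentafluorophenyl group stays on C8, so each aryl group now sits on a ring carbon next to the ring oxygen.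

A card of this reaction's class is counted over 36 reactions that we have computed ourselves, each with a path that joins its two ends; each is, as drawn, a ring closure of an N-acyl nitrile imine to a 1,3,4-oxadiazole; all of them start from a nitrile imine with a carbon-bound group on the nitrile carbon and an acyl, methoxycarbonyl, dimethylcarbamoyl or (methylthio)carbonyl group on the end nitrogen; the same holds of this reaction, which is not one of them. A barrier counts from the minimum at the reactant end of the path; all energies are electronic, at ωB97M-V/def2-TZVP//B3LYP-D3(BJ)/def2-SVP in the gas phase. From 4.8 kcal/mol to 5.7 kcal/mol run the middle eight tenths of the card's barriers; their median, 5.1 kcal/mol, is what the card estimates for this reaction. As an estimate for a member left out, the median of the others has a mean absolute error of 0.4 kcal/mol; for 100% of the members it lies within two kcal/mol. For this reaction the calculation gives a barrier of 5.7 kcal/mol. This barrier lies at the upper edge of the span in which eight of ten of the card's barriers lie. The estimate missed by 0.6 kcal/mol, too low; that is about as large as the card's mean error of 0.4 kcal/mol. At the saddle point, C3-O5: between 2.28 Å and 2.31 Å in eight of ten of the card's reactions, 2.30 Å in their median, which is the estimate, 2.30 Å in the calculation, 0.00 Å apart. By how far its bonds have changed, this is an early transition state.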